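What changes at the atoms in this step, and how high is its barrier?

Start with the groups on and next to the reacting atoms, as the drawing gives them: `C[B:6](C)[CH2:5]/[CH:1]=[CH:4]/OC(F)(F)F>>C[B:6](C)[C@H:4](OC(F)(F)F)[CH:1]=[CH2:5]`. The step drawn here, read from left to right, is a 1,3-borotropic shift of an allylboron compound.

Boron, B6, carries two methyl groups, and both stay on it throughout the step. Its third bond goes to C5, a methylene carbon, so boron in the reactant has three carbon neighbours. C5 is joined by a single bond to C1, which bears one hydrogen. C1 is joined by a double bond to C4, which also bears one hydrogen. C4 carries the remaining group of the molecule, a trifluoromethoxy group, attached through its oxygen. The three carbons C5, C1 and C4 form an open chain, and the molecule has no ring. As drawn, C5 and the oxygen stand trans across the C1-C4 double bond.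

Now take the bonds that change, all of them among these labelled atoms. B6-C4 forms. B6-C5 breaks. C5-C1 rises to a double bond. C1-C4 drops to a single bond. The carbon-oxygen bond at C4 stays in place, and the trifluoromethoxy group stays whole.

In the product, `[CH2:5]=[CH:1][C@@H:4](OC(F)(F)F)[B:6](C)C`, boron sits on the carbon that carries the oxygen. C4 now bears boron, the oxygen, one hydrogen and C1, which makes four different substituents, and the drawing gives this carbon a defined configuration. C5 is now the methylene end of a terminal double bond.

Barriers from the reactant at its lowest located minimum, in electronic energy, in the gas phase, on geometries optimised at B3LYP-D3(BJ)/def2-SVP. The barrier of this step: 12.7 kcal/mol at M06-2X/def2-TZVP; 13.9 kcal/mol at ωB97M-V/def2-TZVP; the move, +1.2 kcal/mol. The 131 steps of its class computed alike show +1.5 kcal/mol in the median for that change, eight of ten between +1.2 kcal/mol and +1.8 kcal/mol: this step lies at the lower edge of that span. The barrier at M06-2X/def2-TZVP with the class's median added came within 0.3 kcal/mol of the barrier at ωB97M-V/def2-TZVP in eight of ten or more of these steps: allow for as much on a next step of the class. On this step itself 12.7 kcal/mol with the median added gives 14.2 kcal/mol, 0.3 kcal/mol from the 13.9 kcal/mol at ωB97M-V/def2-TZVP: within that allowance; taken as it is, the barrier at M06-2X/def2-TZVP misses that at ωB97M-V/def2-TZVP by 1.2 kcal/mol; this step is itself among the 131 steps counted.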